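`CC(C)O[C@@H:3]1[C:9](C)=[CH:5][S:8]1>>CC(C)O/[CH:3]=[C:9](\C)[CH:5]=[S:8]`

`C[C:9]1=[CH:5][S:8][C@@H:3]1Cc1ccccc1>>C/[C:9]([CH:5]=[S:8])=[CH:3]\Cc1ccccc1`

As drawn, from left to right, either reaction is a four-electron ring opening of a 2H-thiete.

Same core in the isopropoxy member and the benzyl member: a four-membered ring of one sulfur and three carbons, holding one carbon-carbon double bond and carrying a methyl group. Around the ring, S8 is bonded to C3 and to C5, C5 carries one hydrogen and is double-bonded to C9, and C9 holds the methyl group and is singly bonded to C3. C3 is the saturated ring carbon, a stereocentre with one hydrogen and the group that varies. The reaction is the same in both: S8-C3 breaks and no bond forms. The ring opens there. In the drawn products C9-C3 rises to a double bond, S8-C5 rises to a double bond, and C5-C9 drops to a single bond. The one change between members is the group on C3, directly on an atom that loses a bond: in the isopropoxy member an isopropyl group joined through oxygen, in the benzyl member a phenyl ring joined through a methylene carbon. Each product is an open-chain unsaturated thioaldehyde, with the methyl group on C9 and the varied group on C3.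

Gaps of 1.0 kcal/mol or less are left uncalled; the kind of energy and the medium stay the same throughout: electronic energy, in the gas phase; the two barriers have the same kind of zero: the reactant at its lowest located minimum; both levels use one set of geometries, optimised at B3LYP-D3(BJ)/def2-SVP.

At M06-2X/def2-TZVP, the isopropoxy member has a barrier of 14.4 kcal/mol and the benzyl member one of 27.9 kcal/mol, a gap of 13.5 kcal/mol with the isopropoxy member as the lower.

At ωB97M-V/def2-TZVP the calculation gives 14.4 kcal/mol for the isopropoxy member and 27.7 kcal/mol for the benzyl member: the two lie 13.3 kcal/mol apart, and the isopropoxy member has the lower barrier.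

The change from M06-2X/def2-TZVP to ωB97M-V/def2-TZVP moves the isopropoxy member's barrier by 0.0 kcal/mol and the benzyl member's by -0.2 kcal/mol; taken as the benzyl member's barrier less the isopropoxy member's, the gap is +13.5 kcal/mol at M06-2X/def2-TZVP and +13.3 kcal/mol at ωB97M-V/def2-TZVP, a move of 0.2 kcal/mol.

Across 114 counted pairs of 91 reactions in this class, by size, the median move is 0.2 kcal/mol for a barrier and 0.1 kcal/mol for a gap, and eight gaps of ten move by 0.7 kcal/mol or less; among the 71 pairs with a called gap at M06-2X/def2-TZVP the order is the same at ωB97M-V/def2-TZVP for 71, the other way round for none and too close to call for none; this pair is among those counted.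

As for a further pair of this class, the gap at ωB97M-V/def2-TZVP is usually found within 0.7 kcal/mol of the gap at M06-2X/def2-TZVP; a barrier by itself moves by 0.2 kcal/mol in the median, at least twice as far as a gap (0.1 kcal/mol); how true either level is lies outside these numbers.

With 0.2 kcal/mol, the move of this pair's gap lies within the allowance of 0.7 kcal/mol; the order of the two holds, with the isopropoxy member the lower at M06-2X/def2-TZVP as at ωB97M-V/def2-TZVP.

How often such an estimate holds was counted on some computed cases of the class; for further cases it may hold less often.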